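Two bonds have to be made in `O=[C:9]=[CH:7]Cl.O=[C:8]=[CH:3]C(F)(F)F>>O=[C:9]1[C@H:7](Cl)[C:8](=O)[C@H:3]1C(F)(F)F`: C7-C8 and C9-C3. As drawn, from left to right, this step is a [2+2] cycloaddition of two ketenes to a cyclobutane-1,3-dione. One molecule, `O=[C:9]=[CH:7]Cl`, is chloroketene: C9 is the central carbon of its ketene unit, double-bonded to oxygen and to C7, and C7 carries one hydrogen and the chlorine. The other molecule, `O=[C:8]=[CH:3]C(F)(F)F`, is a ketene of the same build: C8 is double-bonded to oxygen and to C3, and C3 carries one hydrogen and a trifluoromethyl group. The new bond C7-C8 links the chlorine-bearing carbon of the one ketene to the carbonyl carbon of the other, and the new bond C9-C3 links the other two carbons in the opposite sense. C7-C9 drops to a single bond, and C3-C8 drops to a single bond. The product `O=[C:9]1[C@H:7](Cl)[C:8](=O)[C@H:3]1C(F)(F)F` has a four-membered ring of carbon atoms, in which C9 and C8 are the carbonyl carbons and stand across the ring from each other. C7 and C3 are drawn as stereocentres.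

The barriers told here are electronic energies, all at B3LYP-D3(BJ)/def2-SVP; a solvent model enters by single points alone, on the geometries optimised in the gas phase; each barrier stands above the separated molecules. In the gas phase this step's barrier is 16.4 kcal/mol; in a conductor-like polarizable continuum model of acetonitrile it is 9.2 kcal/mol: a change of -7.2 kcal/mol. Across the 45 steps counted in this class, the shift of the barrier has -4.7 kcal/mol as its median and -6.5 kcal/mol to -3.3 kcal/mol as the span of eight in ten; this step is not one of the counted; it lies below that span. Should a further step of the class come up, the barrier in the gas phase less 4.7 kcal/mol serves as the estimate of the one in the conductor-like model of acetonitrile, in most cases within 1.8 kcal/mol (so far does the span reach from its median); that margin is on the change of medium alone. With this step's own numbers the rule reads 16.4 kcal/mol less 4.7 kcal/mol, or 11.7 kcal/mol; computed in the conductor-like model of acetonitrile, the barrier is 9.2 kcal/mol, a distance of 2.5 kcal/mol, outside the margin; the barrier in the gas phase, left as it is, lies 7.2 kcal/mol from the value computed in the conductor-like model of acetonitrile.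

How often such an estimate holds was counted on some computed cases of the class; for further cases it may hold less often.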